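`CC(C)(C)[N+:1](=[CH2:3])[O-:4].N#C/[CH:9]=[CH:6]\C#N`

Let us put the ring of atoms on the board ahead of anything else. Five atoms make it up: N1, C3, C9, C6 and O4, in that order round the ring, and O4 joins back to N1. Three of the five come from one molecule and two from the other. The whole change, with labels on the reacting atoms, is `CC(C)(C)[N+:1](=[CH2:3])[O-:4].N#C/[CH:9]=[CH:6]\C#N>>CC(C)(C)[N:1]1[CH2:3][C@H:9](C#N)[C@H:6](C#N)[O:4]1`. As drawn, from left to right, this step is a 1,3-dipolar cycloaddition of a nitrone to an alkene.

On the left, N1 carries a formal positive charge, the tert-butyl group, a double bond to the methylene carbon C3 and a single bond to O4, and O4 carries the formal negative charge. In the partner, C9 and C6 are joined by a double bond, each bears one hydrogen and one cyano group, and the two cyano groups stand on the same side of that double bond as drawn. On the right, the formal charges are gone and a five-membered ring stands, with the tert-butyl group on N1 and a cyano group on each of C9 and C6.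

Now the bookkeeping. C3-C9 forms and O4-C6 forms, so two new bonds close the ring. C3-N1 drops to a single bond, and C9-C6 drops to a single bond. The transition state we follow is endo, with the cyano group as the reference group. The drawing stops there: the height of the climb and the place of the transition state on the way are what we ask of the calculation.

We need a convention on the board: the setting, unless another is named: electronic energy, B3LYP-D3(BJ)/def2-SVP, the gas phase, with a barrier measured from the complex of the two partners. And one more: by bond order is meant the Wiberg bond order in the IAO basis. Along the path the bonds change in one stage.

The atoms to watch are C3 and C9, and O4 and C6. 25% into the stretch of the path in which the bonds change, the electronic energy at B3LYP-D3(BJ)/def2-SVP in the gas phase stands at 6.6 kcal/mol above the complex of the two partners; C3-C9 is 2.42 Å long (bond order 0.17), O4-C6 is 2.23 Å long (0.18).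

Where does the transition state lie? The transition state lies at 53% of the stretch of the path in which the bonds change. How high does it stand? The calculation gives an 11.4 kcal/mol barrier above the complex of the two partners, in electronic energy at B3LYP-D3(BJ)/def2-SVP in the gas phase. A second level on the same geometry gives a 13.4 kcal/mol barrier above the complex of the two partners, in electronic energy at ωB97M-V/def2-TZVP//B3LYP-D3(BJ)/def2-SVP in the gas phase. How far have the bond changes come at that point? Judged by how far the bond changes have come at the transition state, 45% on average (under 40% early, over 60% late), the transition state is central; the per cent of the stretch says where it lies on the way, which is another measure.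

Back to C3, C9, O4 and C6 at the saddle point. 53% into the stretch of the path in which the bonds change, the electronic energy at B3LYP-D3(BJ)/def2-SVP in the gas phase stands at 11.4 kcal/mol above the complex of the two partners; C3-C9 is 2.07 Å long (bond order 0.48), O4-C6 is 2.00 Å long (0.41).

At 53% of that stretch the path is not yet at its end: the energy there lies 22.8 kcal/mol above the minimum at the product end of the path. The calculation gives a reaction energy of -11.4 kcal/mol between the minima at the two ends of the path, in electronic energy at B3LYP-D3(BJ)/def2-SVP in the gas phase.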